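Notes to self on one step. The forecaster saw the structures, the two bonds that change, the level and the medium, and it saw no energy, no length and no bond order from the calculation.

The step as drawn: `C(=O)(C1CC1)N[C@H](C(=O)N1CCC(CCc2[c:5]([Cl:9])nc(nc2N)N)CC1)C.[NH:6]1CCCC1>>n1c(N)nc(c(CCC2CCN(C(=O)[C@H](C)NC(=O)C3CC3)CC2)[c:5]1[NH+:6]1CCCC1)N.[Cl-:9]`. The drawing shows an attack of a neutral amine on a chlorine-bearing heteroaryl carbon.

Reading the drawing: the substrate has a six-membered ring with two ring nitrogens, and two of its ring carbons carry amino groups. C5 bears Cl9. Its ring neighbours are a nitrogen and the carbon that carries the two-carbon chain. The pyrrolidine is a five-membered ring with one nitrogen, and that nitrogen is N6. C5-N6 forms and C5-Cl9 breaks. In the product N6 is bonded to C5 and carries a positive charge. The other product is chloride.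

The forecaster reasoned that the two amino groups should push electron density into the ring and make it a poor electrophile. It reasoned that the neutral nitrogen would separate charge on attack, and that the gas phase should offer no relief beyond electrostatic attraction and a weak contact of the N6 hydrogen with the chlorine. The forecaster expected no long-lived addition intermediate and pictured a single saddle point with C5 close to tetrahedral. It expected chloride loss to be advanced there, since expelling chloride should pay for the charge build-up. That should give a fairly short C5-N6 distance at the saddle point and a strongly stretched C5-Cl9 bond. The forecaster reasoned that the deactivated ring and the separated charge should both push the barrier up. It reasoned that holding the two partners in a rigid arrangement should add some free energy on top.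

Now the calculation. OrbMol v2 (a neural network potential) gave the energies and structures. Counting starts at the partners' complex, in gas-phase free energy (1 atm, 298 K, Grimme's treatment of low modes).

Height comes first: the calculation gives a barrier of 22.8 kcal/mol. The blind guess of 36.0 kcal/mol for the barrier lies 13.2 kcal/mol over the calculated value. The step as drawn has a reaction energy that comes to -15.9 kcal/mol between the path's two minima, where the products stay together as an ion pair. One conformer and arrangement of the partners was followed, and a lower one may exist.

On to the saddle point. Wiberg bond orders and charges are those of GFN2-xTB. On charge, the pyrrolidine has given up electron density at the transition state, and the substrate has taken up electron density at the saddle point.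

Take C5-N6. The saddle point carries a bond order of 0.51 for C5-N6 in the transition structure. The product has C5-N6 of length 1.46 Å at the path's product end, and the saddle point has C5-N6 measuring 1.78 Å at the saddle. The guess of 1.65 Å for C5-N6 is 0.13 Å shorter than the calculated value.

For C5-Cl9 the saddle point carries a bond order of 0.75 for C5-Cl9. The reactant has C5-Cl9 of length 1.74 Å at the path's reactant end, and the saddle point has a C5-Cl9 distance of 1.91 Å in the transition structure. The guess of 2.20 Å for C5-Cl9 is 0.29 Å longer than the calculated value. The potential was trained to match ωB97M-V with def2-TZVPD. The energy of the saddle point was lowered by three tenths of a kcal/mol, a shift fitted to DFT on similar steps.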